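`O=c1o[cH:5][cH:3][cH:1][c:9]1Cl.Br[C:6]#[CH:8]>>O=C1O[C@H:5]2[CH:3]=[CH:1][C@:9]1(Cl)[CH:8]=[C:6]2Br`

`O=c1o[cH:5][cH:3][cH:1][c:9]1C(F)(F)F.Br[C:6]#[CH:8]>>O=C1O[C@@H:5]2[CH:3]=[CH:1][C@@:9]1(C(F)(F)F)[CH:8]=[C:6]2Br`

One class holds both reactions shown: taken from left to right as drawn, either one is a Diels-Alder reaction of a 2-pyrone with an alkyne.

The chloro member and the trifluoromethyl member have the same alkyne on the left-hand side, with bromine on C6 and hydrogen on C8. Beside it stands a pyrone ring, with a carbonyl carbon between the ring oxygen and C9; from that oxygen the other way round, the ring runs C5, C3, C1, C9. On the right-hand side of each reaction stands one bicyclic molecule, in which the two alkyne carbons bridge C9 and C5. It has two bonds that the left-hand side lacks: C9-C8 and C5-C6. C9-C1 drops to a single bond, C3-C5 drops to a single bond, and C1-C3 rises to a double bond. C8-C6 is a triple bond on the left and a double bond on the right. No link between two atoms is gone.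

The one group that changes is the substituent on C9: chlorine in the chloro member, a trifluoromethyl group in the trifluoromethyl member. On both sides it sits directly on C9, an atom whose bonds change. On the right-hand side, C9 has four single bonds: to the carbonyl carbon, to C1, to C8 and to that group.

Reaction energies are ranked with their signs, the more negative being the lower, and not ranked at 1.0 kcal/mol or less apart; either member's reaction energy is a difference between the separate, relaxed molecules of the two sides: right-hand side less left-hand side; the reaction energies compared are electronic ones, for the gas phase; the structures of reactants and products were optimised once, at B3LYP-D3(BJ)/def2-SVP, and both levels use them.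

The chloro member has a reaction energy of -40.8 kcal/mol at B3LYP-D3(BJ)/def2-SVP, the trifluoromethyl member one of -42.7 kcal/mol; the trifluoromethyl member's reaction energy is the lower of the two, by 1.9 kcal/mol.

The reaction energies at B3LYP-D3(BJ)/def2-TZVP are -34.9 kcal/mol (the chloro member) and -36.2 kcal/mol (the trifluoromethyl member): a difference of 1.3 kcal/mol, and the trifluoromethyl member lies lower.

The difference, the trifluoromethyl member's reaction energy less the chloro member's, is what a formal exchange would cost or give: the trifluoromethyl member's reaction forwards together with the chloro member's backwards.

On going from B3LYP-D3(BJ)/def2-SVP to B3LYP-D3(BJ)/def2-TZVP the reaction energy of the chloro member shifts by +5.9 kcal/mol, the one of the trifluoromethyl member by +6.5 kcal/mol: the difference goes from -1.9 kcal/mol to -1.3 kcal/mol, a change of 0.6 kcal/mol.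

In this class, where 550 pairs of 320 reactions are counted, by size, reaction energies shift by 7.0 kcal/mol in the median and differences change by 0.6 kcal/mol; eight in ten differences change by no more than 1.0 kcal/mol; a lower member is named at B3LYP-D3(BJ)/def2-SVP in 430 pairs; at B3LYP-D3(BJ)/def2-TZVP that member stays lower in 391, gives way in none, and the call is too close in 39; this pair was itself counted for the class.

Looking ahead to the next pair of this class, take the difference at B3LYP-D3(BJ)/def2-TZVP to be its value at B3LYP-D3(BJ)/def2-SVP: within 1.0 kcal/mol of that value eight times out of ten; the lower member stays the lower in 391 of 430 pairs that can be ranked; single reaction energies are shifted at least twice as much, 7.0 kcal/mol against 0.6 kcal/mol in the median; the 1.0 kcal/mol reflects how the differences scatter, not how accurate either level is.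

This pair: a change of 0.6 kcal/mol in the difference, within the 1.0 kcal/mol that covers eight pairs in ten; the ranking is the same both times: the trifluoromethyl member lies lower at B3LYP-D3(BJ)/def2-SVP and at B3LYP-D3(BJ)/def2-TZVP.

How often such an estimate holds was counted on some computed cases of the class; for further cases it may hold less often.

With the geometries unchanged, a better level, ωB97M-V/def2-TZVP, gives reaction energies of -43.6 kcal/mol for the chloro member and -45.0 kcal/mol for the trifluoromethyl member.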